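`C1C[N+:6]([O-:1])=[CH:3]C1.C[CH:7]=[S:8]`

Five atoms form the ring in which the bonds change: O1, N6 and C3 belong to one reactant, S8 and C7 to the other. The step as drawn is `C1C[N+:6]([O-:1])=[CH:3]C1.C[CH:7]=[S:8]>>C[C@@H:7]1[O:1][N:6]2CCC[C@H:3]2[S:8]1`. The step drawn here, read from left to right, is a 1,3-dipolar cycloaddition of a nitrone to a thiocarbonyl group.

In the first reactant, a ring of five atoms holds N6, C3 and three methylene carbons. N6 carries a positive formal charge and bears O1, which carries a negative one; C3, bonded to one hydrogen, is joined to N6 by a double bond. In the second reactant, C7 carries a methyl group and one hydrogen and is joined to S8 by a double bond.

In the drawn product O1 is bonded to C7 and S8 to C3. Two bonds form, C3-S8 and O1-C7. C3-N6 drops to a single bond. S8-C7 drops to a single bond. The formal charges on N6 and O1 are gone in the drawn product. S8 now stands between C3 and C7, and O1 between N6 and C7. The product holds two rings of five atoms that share the bond between N6 and C3. The transition state of this path is exo, with the methyl group on C7 as the reference.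

These drawings state which atoms end up bonded. They leave open the place of the transition state on the path and its height.

What follows is electronic energy at B3LYP-D3(BJ)/def2-SVP in the gas phase wherever nothing else is named, with each barrier counted from the complex of the two partners. By bond order is meant the Wiberg bond order in the IAO basis. Along the path the bonds change in one stage.

Where on that path does the transition state lie? The transition state comes at 39% of the stretch of the path in which the bonds change. How far have the bond changes come at that point? Judged by how far the bond changes have come at the transition state, 32% on average (under 40% early, over 60% late), the transition state is early; the per cent of the stretch says where it lies on the way, which is another measure. How high is the climb to the transition state? The calculation finds a 2.1 kcal/mol barrier in electronic energy above the complex of the two partners at B3LYP-D3(BJ)/def2-SVP in the gas phase. Beside it stands a 2.6 kcal/mol barrier in electronic energy above the complex of the two partners at ωB97M-V/def2-TZVP//B3LYP-D3(BJ)/def2-SVP in the gas phase.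

The atoms to follow from here are C3 and S8 on one side, O1 and C7 on the other. 49% into the stretch of the path in which the bonds change, the electronic energy at B3LYP-D3(BJ)/def2-SVP in the gas phase stands at 1.6 kcal/mol above the complex of the two partners; C3-S8 is 2.47 Å long (bond order 0.40), O1-C7 is 1.85 Å long (0.54). C3-S8 and O1-C7 remain the bonds to read. 98% into that stretch the energy stands at -13.5 kcal/mol; C3-S8 is 1.97 Å long (bond order 0.86), O1-C7 is 1.46 Å long (0.91).

At 98% of that stretch the path is not yet at its end: the energy there lies 2.9 kcal/mol above the minimum at the product end of the path. The calculation gives a reaction energy in electronic energy between the minima at the two ends of the path at B3LYP-D3(BJ)/def2-SVP in the gas phase that comes to -16.4 kcal/mol.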